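`FC(F)[CH2:5][OH:8].C1C[C:4](=[O:2])C1>>FC(F)[CH:5]=[O:8].C1C[CH:4]([OH:2])C1`

`COC(OC)[CH2:5][OH:8].C1C[C:4](=[O:2])C1>>COC(OC)[CH:5]=[O:8].C1C[CH:4]([OH:2])C1`

The pair shown is made of two reactions of a single class: from left to right as drawn, an uncatalysed transfer of two hydrogens from an alcohol to a carbonyl group each time.

The single change between the two structures is the group on C5: in the difluoromethyl member it is a carbon bearing two fluorines and one hydrogen, in the dimethoxymethyl member a carbon bearing two methoxy groups and one hydrogen. On the left-hand side of each reaction stand a primary alcohol, whose carbon C5 carries that group, and cyclobutanone, a four-membered ring with C4 as its carbonyl carbon. On the right-hand side stand an aldehyde, with C5 as its carbonyl carbon, and cyclobutanol. The right-hand side has two bonds that the left-hand side lacks, H5-C4 and H8-O2, and two are gone, H5-C5 and O8-H8. C4-O2 drops to a single bond. C5-O8 rises to a double bond. On each side the changed group is bonded directly to C5, an atom whose bonds change. From C4 and O2 it stands further off, in a separate molecule.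

Two reaction energies within 1.0 kcal/mol of each other are too close to call; otherwise the more negative one is named as the lower; the four reaction energies are electronic energies, computed for the gas phase; either member's reaction energy is a difference between the separate, relaxed molecules of the two sides: right-hand side less left-hand side; reactants and products keep the structures optimised at B3LYP-D3(BJ)/def2-SVP, at whichever level their energy is computed. At B3LYP/def2-SVP, 13.6 kcal/mol is computed as the reaction energy of the difluoromethyl member, 10.2 kcal/mol as that of the dimethoxymethyl member; the two differ by 3.4 kcal/mol, with the dimethoxymethyl member the lower. At B3LYP-D3(BJ)/def2-SVP the reaction energy of the difluoromethyl member is 13.3 kcal/mol and that of the dimethoxymethyl member 10.2 kcal/mol, so that the dimethoxymethyl member lies 3.1 kcal/mol lower. Run the dimethoxymethyl member's reaction forwards and the difluoromethyl member's backwards, on paper: the energy of that exchange is the dimethoxymethyl member's reaction energy less the difluoromethyl member's. The shifts from B3LYP/def2-SVP to B3LYP-D3(BJ)/def2-SVP are -0.3 kcal/mol (the difluoromethyl member) and 0.0 kcal/mol (the dimethoxymethyl member); the difference was -3.4 kcal/mol and becomes -3.1 kcal/mol: a change of 0.3 kcal/mol. The count for this class covers 249 pairs built from 225 reactions: the median shift of a reaction energy is 0.6 kcal/mol in size, the median change of a difference 0.2 kcal/mol; eight in ten differences change by 0.4 kcal/mol or less; a lower member can be named at B3LYP/def2-SVP in 162 pairs: at B3LYP-D3(BJ)/def2-SVP the same member is lower in 152, the other in none, and the call is too close in 10; this pair was itself counted. In the case of one more pair from this class, the difference at B3LYP/def2-SVP serves as the estimate at B3LYP-D3(BJ)/def2-SVP, to within 0.4 kcal/mol eight times out of ten; in 152 of the 162 ranked pairs the lower member stays the same; the 0.2 kcal/mol of a difference compares with 0.6 kcal/mol for a reaction energy on its own: at least double; the counts compare one setting with the other and give no verdict on either level. This pair's own difference changes by 0.3 kcal/mol between the two settings, within the rule's 0.4 kcal/mol; at B3LYP/def2-SVP as at B3LYP-D3(BJ)/def2-SVP, the lower reaction energy belongs to the dimethoxymethyl member.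

How often such an estimate holds was counted on some computed cases of the class; for further cases it may hold less often.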